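`C[c:8]1o[c:4](C)[cH:2][cH:1]1.N#Cc1cccc([CH:3]=[O:7])c1`

The question: how high is the barrier of this step, and what does the quoted number depend on?

The ring of six atoms in which the bonds change runs through C8, C1, C2, C4, O7 and C3, in the reaction `C[c:8]1o[c:4](C)[cH:2][cH:1]1.N#Cc1cccc([CH:3]=[O:7])c1>>C[C@:8]12O[C@:4](C)([CH:2]=[CH:1]1)[O:7][C@@H:3]2c1cccc(C#N)c1`. The step drawn here, read from left to right, is a hetero-Diels-Alder reaction of a diene with a heterodienophile. In `C[c:8]1[cH:1][cH:2][c:4](C)o1`, C8 and C4 are the ring carbons that carry the methyl groups, and both are bonded to the ring oxygen. In `N#Cc1cccc([CH:3]=[O:7])c1`, C3 and O7 are the carbon and the oxygen of the aldehyde group. Two bonds form, C8-C3 and C4-O7. C3-O7 drops to a single bond, C8-C1 and C2-C4 drop to single bonds, and C1-C2 rises to a double bond. The transition state of the calculation is endo.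

How high does this saddle point lie, from which starting point is that height counted, and what happens to it under another method or in a surrounding medium? Here the level is ωB97M-V/def2-TZVP//B3LYP-D3(BJ)/def2-SVP in the gas phase, energies are told in electronic energy and a barrier is measured from the separated molecules, save where something else is named. For this step the calculation arrives at an 18.7 kcal/mol barrier above the separated molecules, in electronic energy at ωB97M-V/def2-TZVP//B3LYP-D3(BJ)/def2-SVP in the gas phase.

The two partners also form a complex at the reactant end of the path, and this minimum is a second starting point. From it the same saddle point stands at a 25.8 kcal/mol barrier above the complex of the two partners, in electronic energy at ωB97M-V/def2-TZVP//B3LYP-D3(BJ)/def2-SVP in the gas phase. How far apart do the two zeros lie? Counted from the complex of the two partners the barrier in electronic energy at B3LYP-D3(BJ)/def2-SVP in the gas phase is 9.5 kcal/mol higher than counted from the separated molecules. One caution: in a basis of this size each partner borrows the other's basis functions once the two are close, which lowers the complex and the transition state by a few kcal/mol against the separated molecules (basis-set superposition).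

Now the method. Keeping the structures of the saddle point and of the minima on both sides as B3LYP-D3(BJ)/def2-SVP gave them, the barrier in electronic energy above the separated molecules in the gas phase is 18.4 kcal/mol at B3LYP-D3(BJ)/def2-SVP, 17.3 kcal/mol at M06-2X/6-31G(d), 16.8 kcal/mol at PBE0-D3(BJ)/def2-TZVP, 18.7 kcal/mol at ωB97X-D/def2-SVP and 18.7 kcal/mol at ωB97M-V/def2-TZVP. Taking the methods one at a time, going from B3LYP-D3(BJ)/def2-SVP to M06-2X/6-31G(d)//B3LYP-D3(BJ)/def2-SVP, in electronic energy in the gas phase, lowers the barrier, counted from the separated molecules, by 1.1 kcal/mol. Next, going from B3LYP-D3(BJ)/def2-SVP to PBE0-D3(BJ)/def2-TZVP//B3LYP-D3(BJ)/def2-SVP, in electronic energy in the gas phase, lowers the barrier, counted from the separated molecules, by 1.6 kcal/mol. For the third method, going from B3LYP-D3(BJ)/def2-SVP to ωB97X-D/def2-SVP//B3LYP-D3(BJ)/def2-SVP, in electronic energy in the gas phase, moves the barrier, counted from the separated molecules, by 0.3 kcal/mol: the two values count as about the same.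

One last question remains. The barrier, counted from the separated molecules, moves by 0.7 kcal/mol on the way from the gas phase into a conductor-like polarizable continuum model of acetonitrile, at B3LYP-D3(BJ)/def2-SVP, in electronic energy: the two values count as about the same. Beside it, the barrier, counted from the separated molecules, rises by 1.3 kcal/mol on the way from the gas phase into the SMD (solvation model based on density) continuum model of acetonitrile, at B3LYP-D3(BJ)/def2-SVP, in electronic energy. For the other solvent, the barrier, counted from the separated molecules, moves by 0.4 kcal/mol on the way from the gas phase into a conductor-like polarizable continuum model of toluene, at B3LYP-D3(BJ)/def2-SVP, in electronic energy: the two values count as about the same. Beside that, the barrier, counted from the separated molecules, rises by 1.4 kcal/mol on the way from the gas phase into the SMD (solvation model based on density) continuum model of toluene, at B3LYP-D3(BJ)/def2-SVP, in electronic energy.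

Where does the step lead? The step has a 14.5 kcal/mol reaction energy between the minima at the two ends of the path, in electronic energy at B3LYP-D3(BJ)/def2-SVP in the gas phase. The path shows a 6.1 kcal/mol reaction energy between the minima at the two ends of the path, in electronic energy at ωB97M-V/def2-TZVP//B3LYP-D3(BJ)/def2-SVP in the gas phase.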